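In the reaction as drawn, `c12n([C@@H:3]3CCCO3)cnc1c(NC[C@H]1OCCC1)nc(n2)Cl.c1cccc2c1C(=O)[N:4]([O:5])C2=O>>c1(nc2n(cnc2c(n1)NC[C@@H]1CCCO1)[C:3]1OCCC1)Cl.c1c2c(ccc1)C(=O)[N:4]([OH:5])C2=O`, C3 bears H3, the oxygen of its saturated ring, a ring methylene and a nitrogen of the purine, while O5 sits on N4, and N4 carries the two carbonyl groups of the phthalimide oxyl. The substrate also carries a chlorine on the purine and a second saturated ring on an amine side chain; neither group is bonded to C3. This is a hydrogen atom transfer to the phthalimide N-oxyl radical. Between the two sides, H3-O5 forms and C3-H3 breaks. The drawn structures leave several questions open. How long are these two bonds at the transition state? What length does N4-O5, drawn as a single bond on both sides, take in each structure? How high is the barrier, and where does the energy of the products stand?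

For a yardstick, the optimised structures have C3-H3 of length 1.09 Å in the path's first minimum, and H3-O5 measuring 0.98 Å at the end of the path. The saddle point shows lengths of 1.25 Å for H3-O5 and 1.30 Å for C3-H3. Turning to the bond within the oxyl group, the computed geometries have N4-O5 of length 1.25 Å at the reactant end, N4-O5 measuring 1.32 Å in the transition structure and N4-O5 measuring 1.36 Å at the product end.

That leaves the energy. For the figures that come next, counting starts at the two partners' complex, in gas-phase electronic energy. The source of both geometries and energies is OrbMol v2, a neural network potential. The potential was fitted to ωB97M-V/def2-TZVPD. The electronic energies were corrected by a small network taught on related steps at the potential's target DFT level. The step has a barrier that comes to 22.6 kcal/mol. On the balance between the two sides, the calculation yields a reaction energy of 10.8 kcal/mol from the first minimum to the last, the products lying together as one complex. The barrier counts from a single conformer and arrangement of the partners, and a lower one is not ruled out. Zero-point energy is missing from the electronic energies, while a hydrogen moves in this step.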